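`C(CCNC1c2c(csc2)S(N=1)(=O)=O)Oc1cc(ccc1)[CH:5]=[O:3].C1N2[C:9]N(c3ccccc3)N=C2CC1.CO`

C5-C9 and O3-C5 are the bonds to account for in `C(CCNC1c2c(csc2)S(N=1)(=O)=O)Oc1cc(ccc1)[CH:5]=[O:3].C1N2[C:9]N(c3ccccc3)N=C2CC1.CO>>c1(-[n+]2[c:9](n3CCCc3n2)[C@H:5](c2cccc(c2)OCCCNC2=NS(=O)(c3cscc32)=O)[O-:3])ccccc1.CO`. C5-C9 is a new bond, and O3-C5 becomes single. What happens here is an addition of an N-heterocyclic carbene to an aldehyde, with methanol beside the oxygen.

What sits on the reacting atoms? C5 carries a hydrogen and the benzene ring of the substrate. That ring also bears, meta to C5, an ether oxygen whose three-carbon chain runs to the rest of the substrate. The phenyltriazolylidene has a five-membered triazole ring fused to a second five-membered ring. C9 lies between two ring nitrogens, and one of these bears the phenyl group. In the product O3 carries a negative formal charge and the nitrogen bearing the phenyl group a positive one.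

A sceptic has to know how close C5 and C9 come at the saddle point, and how much of the double bond between O3 and C5 remains there. For what follows, bond orders are Wiberg's, from GFN2-xTB. The calculation yields C5-C9 measuring 2.06 Å at the saddle, with a bond order of 0.37 for C5-C9. And the carbon-oxygen bond? The computed structure has a bond order of 1.57 for O3-C5. The picture to set beside these has C5-C9 of length 1.53 Å in the path's last minimum.

How high is the step, and where does its energy balance lie? Both questions need their terms: values are gas-phase electronic energy, counted from the reactant-side minimum; in that minimum the molecules form a single complex. A neural network potential named OrbMol v2 supplied both energies and geometries. The potential approximates ωB97M-V with def2-TZVPD. Electronic energies were corrected by a small network taught on similar steps at the potential's target DFT level. For the climb, the computation yields a barrier that comes to 6.4 kcal/mol. The balance of the step comes out as an energy of reaction of -3.1 kcal/mol, from the first minimum to the last, where the products lie together as one complex. The barrier is counted from one arrangement and conformer of the partners, and a lower one may exist. A hydrogen bond that is not drawn joins a hydroxyl hydrogen of the methanol to O3 at all three points.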